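`CC[c:3]1[n:7][n:2][cH:11][n:5][n:9]1.CO[C:8]#[CH:4]>>CC[C@:3]12[N:7]=[N:2][C@H:11]([N:5]=[N:9]1)[CH:4]=[C:8]2OC`

`Br[c:3]1[n:7][n:2][cH:11][n:5][n:9]1.CO[C:8]#[CH:4]>>CO[C:8]1=[CH:4][C@@H:11]2[N:2]=[N:7][C@@:3]1(Br)[N:9]=[N:5]2`

The two reactions drawn here belong to one class: read from left to right, each is a Diels-Alder reaction of an azine with an alkyne.

The ethyl member carries an ethyl group on C3 of the azine, and the bromo member carries a bromine atom on that same carbon. The azine in each reaction is a tetrazine, a six-membered ring of four nitrogen atoms and two carbon atoms. Around the ring the atoms run C3, N7, N2, C11, N5, N9, so C3 and C11 stand opposite each other, and C11 bears a hydrogen in both members. The alkyne in both is methoxyacetylene: C8 bears the methoxy group and C4 bears a hydrogen. Two bonds form, C3-C8 and C11-C4, and no bond breaks as drawn. C8-C4 drops to a double bond, N7-N2 and N9-N5 each rise to a double bond, and C3-N7, C3-N9, N2-C11 and N5-C11 each drop to a single bond. The varied group sits directly on C3, a reacting atom that gains a bond to the methoxy-bearing C8. Each product is a bicycle with C3 and C11 as bridgeheads, joined by three bridges of two atoms each: N7-N2, N9-N5 and C8-C4. The ethyl group or the bromine atom stays on bridgehead C3.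

The barriers are given in electronic energy, in the gas phase; the zero of both barriers is the separated molecules; one set of geometries, from B3LYP-D3(BJ)/def2-SVP, serves both levels; gaps of 1.0 kcal/mol or less are left uncalled.

For the ethyl member the barrier at B3LYP-D3(BJ)/def2-SVP is 12.9 kcal/mol, for the bromo member it is 9.7 kcal/mol; the bromo member's is the lower by 3.2 kcal/mol.

At ωB97M-V/def2-TZVP the calculation gives 17.2 kcal/mol for the ethyl member and 16.0 kcal/mol for the bromo member: the bromo member has the lower barrier, by 1.2 kcal/mol.

Between B3LYP-D3(BJ)/def2-SVP and ωB97M-V/def2-TZVP the two barriers move by +4.3 kcal/mol (the ethyl member) and +6.3 kcal/mol (the bromo member); taken as the bromo member's barrier less the ethyl member's, the gap is -3.2 kcal/mol at B3LYP-D3(BJ)/def2-SVP and -1.2 kcal/mol at ωB97M-V/def2-TZVP, a move of 2.0 kcal/mol.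

Taking the counted pairs of the class together, 50 pairs of 50 reactions, a barrier's move has a median size of 4.1 kcal/mol, a gap's move one of 0.4 kcal/mol, and eight of ten gaps move by no more than 1.1 kcal/mol; counted over the 22 pairs whose gap is called at B3LYP-D3(BJ)/def2-SVP: the same order at ωB97M-V/def2-TZVP in 20, the other order in none, too close to call in 2; this pair is among those counted.

As for a further pair of this class, carry the gap over from B3LYP-D3(BJ)/def2-SVP to ωB97M-V/def2-TZVP unchanged and allow 1.1 kcal/mol, which covers eight cases of ten; the barriers themselves move at least twice as far: 4.1 kcal/mol in the median against 0.4 kcal/mol; these numbers are on the change of level alone, not on how true either level is.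

This pair's gap moves by 2.0 kcal/mol, beyond the allowance of 1.1 kcal/mol; and the order stands: the lower barrier is the bromo member's at B3LYP-D3(BJ)/def2-SVP and at ωB97M-V/def2-TZVP.

How often such an estimate holds was counted on some computed cases of the class; for further cases it may hold less often.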